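What happens when this three-nitrogen chain meets this alkyne, and how high is the barrier?

Begin with the bonds to be made and broken, and read them off the reaction: `COC(=O)[N-:2]/[N+:4](C)=[N:3]/C.CO[C:5]#[C:6]C>>COC(=O)[N:2]1[N:4](C)[N:3](C)[C:6](C)=[C:5]1OC`. Two bonds form, N3-C6 and N2-C5, and no bond breaks. Two bonds of the partners change in the same step: N3-N4 drops to a single bond, and C6-C5 drops to a double bond. N4-N2 is drawn as a single bond on both sides of the arrow.

Now take the partners one at a time. The first, `C/[N:3]=[N+:4](\C)[N-:2]C(=O)OC`, is a chain of three nitrogens. N2, at one end, bears the methoxycarbonyl group and a formal negative charge. N4, in the middle, bears a methyl group and a formal positive charge. N3, at the other end, bears a methyl group and is joined to N4 by a double bond. The second partner, `C[C:6]#[C:5]OC`, has a carbon-carbon triple bond between C5 and C6. C5 bears a methoxy group and C6 bears a methyl group.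

The two ends of the chain, N2 and N3, are therefore the atoms that take up the two alkyne carbons. The labels tell us which way round: N2 bonds to the methoxy carbon C5, and N3 bonds to the methyl carbon C6. At the saddle point the reacting atoms N2, N4, N3, C6 and C5 form a ring of five atoms.

The product, `COC(=O)[N:2]1[C:5](OC)=[C:6](C)[N:3](C)[N:4]1C`, is drawn with a ring of five atoms. Its formal charges are gone: each of the three nitrogens is neutral, with three single bonds, and the one double bond in the ring is C6-C5.

No structure was relaxed in a solvent: each number there rests on single points at the gas-phase geometries and is set against the gas phase; energies are electronic, at B3LYP-D3(BJ)/def2-SVP, the barrier counted from the complex of the two partners; 0.5 kcal/mol or less counts as about the same. The calculation assigns this step a barrier of 17.0 kcal/mol in the gas phase. N2 carries the methoxycarbonyl group on both sides of the arrow. In the conductor-like model acetonitrile raises the barrier by 1.6 kcal/mol and toluene raises it by 0.9 kcal/mol. C5 keeps its methoxy group and C6 keeps its methyl group in the product. In SMD acetonitrile raises the barrier by 1.5 kcal/mol and toluene raises it by 0.4 kcal/mol: the second counts as about the same as in the gas phase. N3 and N4 each keep their methyl group as well. The conductor-like model and SMD lie within 0.5 kcal/mol of each other in the barrier, for each solvent. Charges are IAO charges. The labelled atoms are N2, N4 and N3 of the nitrogen chain and C5 and C6 of the alkyne, and at them N3-C6 and N2-C5 form, N3-N4 drops to a single bond and C6-C5 drops to a double bond. Signs aside, the labelled atoms bear 0.23 e less charge at the transition state than at the reactant end of the path. In every 100 steps computed alike whose labelled atoms bear over 0.10 e less charge, signs aside, at the transition state, acetonitrile in the conductor-like model lowers the barrier in 31, raises it in 34 and leaves it about the same in 35: this step belongs to the 34 with the higher barrier; in SMD acetonitrile raises this step's barrier.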